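The forecaster could see the two structures, the bonds that change, the level and the medium; it could see no number of the calculation. The reaction as drawn is `CC(C)[O-:9].C=C[CH2:4][Cl:5]>>C=C[CH2:4][O:9]C(C)C.[Cl-:5]`. The step drawn here, read from left to right, is a bimolecular nucleophilic substitution of an alkyl halide by an anion. Partner A is `CC(C)[O-:9]`, which bears O9, and partner B is `C=C[CH2:4][Cl:5]`, which bears C4 and Cl5.

Which atoms take part? O9 carries the negative charge of partner A. C4 is a methylene carbon bonded to Cl5 and to a carbon of the double bond. The O9-C4 bond forms and the C4-Cl5 bond breaks.

How high should the climb be, seen from the structures alone? The forecaster pictured O9 attacking C4 from the back side while Cl5 departs. It judged the oxygen of partner A a strong nucleophile. The forecaster thought the isopropyl group would do nothing much to blunt that reactivity. It reasoned that the double bond beside C4 would spread the partial charge at the transition state. The forecaster expected substitution at C4 to be easier for that reason than at a plain primary carbon. Chloride should leave with its negative charge stabilised by the medium. The complex of the two partners would be somewhat stabilised, so the barrier from it would be a bit higher. The forecaster concluded that the nucleophile and the double bond would hold that barrier down, and it guessed a single value in kcal/mol.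

What should the transition state look like? The forecaster reasoned that a strong anion and a chloride would give a fairly synchronous substitution. It expected C4-Cl5 to be clearly stretched and O9-C4 to be still longer than its final value, and it guessed one length for each. The forecaster judged that the two bonds would be stretched by comparable fractions. It concluded that the transition state would be central.

What stands at the top of the path? The calculation locates a transition state with a single imaginary frequency of 287i cm-1. O9-C4 makes up 49% of the stretching of the two forming and breaking bonds in the imaginary mode, and C4-Cl5 makes up 51% of the stretching of the two forming and breaking bonds in the imaginary mode.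

How far apart are O9 and C4 there? The path ends with an O9-C4 distance of 1.42 Å at the product end of the path, and the optimised structure has an O9-C4 distance of 2.48 Å at the transition state. The forecast of 2.02 Å for O9-C4 is 0.46 Å shorter than the calculated value.

And the bond that breaks? Its path begins with a C4-Cl5 distance of 1.86 Å at the reactant end of the path, and the optimised structure has a C4-Cl5 distance of 2.10 Å at the transition state. The forecast of 2.30 Å for C4-Cl5 is 0.20 Å longer than the calculated value.

What has become of the bonding at that point? By bond order is meant the Wiberg bond order in the IAO basis, by charge the IAO charge, at B3LYP-D3(BJ)/ma-def2-SVP (with p functions on hydrogen). The structure carries a bond order of 0.14 for O9-C4 at the transition state and a bond order of 0.64 for C4-Cl5. Measured between the two ends of the path, O9-C4 has made 15% of its change in bond order, and C4-Cl5 has made 30% of its change in bond order. On average the two forming and breaking bonds stand at 23% of their change in bond order. At the transition state, C4-Cl5 is further along than O9-C4. On the look of the transition state, the blind forecast that the transition state would be central does not hold: the transition state is early.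

How much charge passes between the partners by then? Partner A has given up 0.20 e of charge at the transition state, and partner B has taken up 0.20 e of charge at the transition state.

The energies remain. The setting, unless another is named: free energy (harmonic, 1 atm), ωB97M-V/def2-TZVP//B3LYP-D3(BJ)/ma-def2-SVP (with p functions on hydrogen), a conductor-like polarizable continuum model of acetonitrile, with a barrier measured from the complex of the two partners; the geometries were optimised in that medium too.

Which pair of frontier orbitals lies closer? One pair consists of the HOMO of partner A at -4.9 eV at B3LYP-D3(BJ)/ma-def2-SVP (with p functions on hydrogen) and the LUMO of partner B at -1.0 eV at B3LYP-D3(BJ)/ma-def2-SVP (with p functions on hydrogen). The other pair consists of the HOMO of partner B at -7.6 eV at B3LYP-D3(BJ)/ma-def2-SVP (with p functions on hydrogen) and the LUMO of partner A at 0.5 eV at B3LYP-D3(BJ)/ma-def2-SVP (with p functions on hydrogen). The gap from the HOMO of partner A to the LUMO of partner B at B3LYP-D3(BJ)/ma-def2-SVP (with p functions on hydrogen), 3.9 eV, is smaller than the gap from the HOMO of partner B to the LUMO of partner A at B3LYP-D3(BJ)/ma-def2-SVP (with p functions on hydrogen), 8.2 eV.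

What does reaching the geometry of the transition state cost each partner? The electronic distortion energy of partner A at B3LYP-D3(BJ)/ma-def2-SVP (with p functions on hydrogen) in a conductor-like polarizable continuum model of acetonitrile, 0.1 kcal/mol, is smaller than that of partner B, 5.9 kcal/mol. Next comes an electronic interaction energy of -5.1 kcal/mol between the two distorted partners at the transition state at B3LYP-D3(BJ)/ma-def2-SVP (with p functions on hydrogen) in a conductor-like polarizable continuum model of acetonitrile.

What separates the two ends of the path? Across the step the calculation gives a reaction energy that comes to -44.2 kcal/mol in free energy (harmonic, 1 atm) between the minima at the two ends of the path at ωB97M-V/def2-TZVP//B3LYP-D3(BJ)/ma-def2-SVP (with p functions on hydrogen) in a conductor-like polarizable continuum model of acetonitrile.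

How high, then, is the climb? It comes out as a barrier of 10.0 kcal/mol in free energy (harmonic, 1 atm) above the complex of the two partners at ωB97M-V/def2-TZVP//B3LYP-D3(BJ)/ma-def2-SVP (with p functions on hydrogen) in a conductor-like polarizable continuum model of acetonitrile. The blind forecast of 17.0 kcal/mol for the barrier in free energy (harmonic, 1 atm) above the complex of the two partners at ωB97M-V/def2-TZVP//B3LYP-D3(BJ)/ma-def2-SVP (with p functions on hydrogen) in a conductor-like polarizable continuum model of acetonitrile lies 7.0 kcal/mol over the calculated value.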